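I read the drawing before anything else. The diene is `Br[C:6]([CH:9]=[CH2:7])=[CH2:2]`, and the aldehyde partners are `c1ccc(CC[CH:8]=[O:4])cc1` and `Fc1ccc(C[CH:8]=[O:4])cc1`. Bromine sits on C6, next to C2. That atom is one of the two diene ends, and C7 is the other. The drawn reactions are `Br[C:6]([CH:9]=[CH2:7])=[CH2:2].c1ccc(CC[CH:8]=[O:4])cc1>>Br[C:6]1=[CH:9][CH2:7][C@@H:8](CCc2ccccc2)[O:4][CH2:2]1` and `Br[C:6]([CH:9]=[CH2:7])=[CH2:2].Fc1ccc(C[CH:8]=[O:4])cc1>>Fc1ccc(C[C@H:8]2[CH2:7][CH:9]=[C:6](Br)[CH2:2][O:4]2)cc1`.

I mark the changes. C7-C8 forms. C2-O4 forms. C8-O4, C2-C6 and C7-C9 drop to single bonds. C9-C6 rises to a double bond. The product has a six-membered ring, closed through oxygen.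

Now the one change. It stands on C8, an atom that gains a bond. In the benzyl member, C8 carries two methylenes and then a phenyl ring. In the 4-fluorophenyl member, C8 carries one methylene and then a fluorine-bearing phenyl ring. Everything else is the same, and both transition states are endo, with the reacting atoms in a ring of six.

What would a forecaster make of this? The forecaster reasoned that a plain aldehyde would be a sluggish partner. It expected help from anything that made the carbonyl carbon more electrophilic. It reasoned that the fluorinated ring one carbon from C8 would withdraw mildly through the chain. It judged that the two-methylene chain would act like an ordinary, weakly donating alkyl chain. The forecaster pictured the aryl ring folding over the diene as well. It thought the shorter tether would bring the fluorinated ring into closer contact. Both effects should point the same way, and each should be small.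

I need energies now. Here the level is ωB97M-V/def2-TZVP//B3LYP-D3(BJ)/def2-SVP in the gas phase, energies are told in electronic energy and a barrier is measured from the separated molecules, save where something else is named. On the direction: the blind forecast that the 4-fluorophenyl member would have the lower barrier holds: the barrier in electronic energy above the separated molecules at ωB97M-V/def2-TZVP//B3LYP-D3(BJ)/def2-SVP in the gas phase for the benzyl member, 28.2 kcal/mol, is higher than that for the 4-fluorophenyl member, 25.0 kcal/mol. The blind forecast of 1.5 kcal/mol for the gap by which the 4-fluorophenyl member would lie below the other, both barriers taken in electronic energy above the separated molecules at ωB97M-V/def2-TZVP//B3LYP-D3(BJ)/def2-SVP in the gas phase, came out 1.7 kcal/mol too small, which counts as a hit. From one member to the other, the barrier in electronic energy above the separated molecules at ωB97M-V/def2-TZVP//B3LYP-D3(BJ)/def2-SVP in the gas phase of the 4-fluorophenyl member lies 3.2 kcal/mol below that of the benzyl member.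

Next I look at the transition states. Bond orders are Wiberg bond orders in the IAO basis, at B3LYP-D3(BJ)/def2-SVP. The group stands on C8. The bond to ask about next is C7-C8, and then C2-O4. I take their progress as one question. The two members are about the same in the mean share of their change in bond order that the two forming bonds have made, the share of its change in bond order that C7-C8 has made and the share of its change in bond order that C2-O4 has made, all at the transition state. I settle that and move on.

Where does each saddle point sit on its path? The transition state is central in both members.

How evenly do the two forming bonds change? The synchronicity at the transition state of the 4-fluorophenyl member, 0.87, is smaller than that at the transition state of the benzyl member, 0.95.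

I go on to where the step ends. The products are `BrC1=CC[C@@H](CCc2ccccc2)OC1` and `Fc1ccc(C[C@H]2CC=C(Br)CO2)cc1`. The reaction energy in electronic energy between the separate, relaxed molecules of the two sides at ωB97M-V/def2-TZVP//B3LYP-D3(BJ)/def2-SVP in the gas phase for the benzyl member, -29.7 kcal/mol, and that for the 4-fluorophenyl member, -29.6 kcal/mol, are about the same.

One pair of barriers remains for me to set down: the barrier in electronic energy above the separated molecules at B3LYP-D3(BJ)/def2-SVP in the gas phase for the benzyl member, 22.2 kcal/mol, is higher than that for the 4-fluorophenyl member, 17.8 kcal/mol.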